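`CO[C:4](=[O:8])[N-:7][N+:6]#[C:9]CC(C)C>>CO[c:4]1[o:8][c:9](CC(C)C)[n:6][n:7]1`

`CO[C:4](=[O:8])[N-:7][N+:6]#[C:9]c1ccc(C(F)(F)F)cc1>>CO[c:4]1[o:8][c:9](-c2ccc(C(F)(F)F)cc2)[n:6][n:7]1`

The pair shown is made of two reactions of a single class: from left to right as drawn, a ring closure of an N-acyl nitrile imine to a 1,3,4-oxadiazole each time.

Same in both reactions: the chain O8, C4, N7, N6, C9 and the methoxy group on C4. The left-hand side of each is one open-chain molecule. C4 is a carbonyl carbon, double-bonded to O8 and single-bonded to N7. N7 carries a formal negative charge and is bonded to N6; N6 carries a formal positive charge and is triple-bonded to C9. The right-hand side of each is one neutral molecule with a five-membered ring of C4, O8, C9, N6 and N7, and no formal charges remain. The new bond is C9-O8, and it closes that ring. No bond is lost outright; three change their drawn order. Written with localised double bonds, the ring has C4-O8 as a single bond where the left-hand side has a double bond, N7-C4 as a double bond where the left-hand side has a single bond, and C9-N6 as a double bond where the left-hand side has a triple bond.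

What differs is the group on C9. In the isobutyl member it is the isobutyl group, attached through its methylene carbon. In the 4-(trifluoromethyl)phenyl member it is a benzene ring attached through one ring carbon, with the trifluoromethyl group para to that carbon. On both sides the group sits directly on C9, an atom whose bonds change; the trifluoromethyl group itself lies further off, across the benzene ring.

Lower means further towards the negative; at 1.0 kcal/mol or less apart, two reaction energies are too close to call; the structures of reactants and products were optimised once, at B3LYP-D3(BJ)/def2-SVP, and their harmonic frequencies come from that level too; for both members the reaction energy is taken between the reactant and the product, each at its lowest located minimum, right-hand side less left-hand side; neither the level nor the medium changes: each number is a reaction energy at B3LYP-D3(BJ)/def2-SVP in the gas phase; in the free energies the temperature is 298.15 K and each molecule is an ideal gas at 1 atm.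

For the reaction energy in electronic energy the calculation returns -19.9 kcal/mol for the isobutyl member and -24.8 kcal/mol for the 4-(trifluoromethyl)phenyl member, so that the 4-(trifluoromethyl)phenyl member lies 4.9 kcal/mol lower.

In free energy the isobutyl member shows a reaction energy of -17.3 kcal/mol, the 4-(trifluoromethyl)phenyl member one of -21.0 kcal/mol: a difference of 3.7 kcal/mol, and the 4-(trifluoromethyl)phenyl member lies lower.

Run the 4-(trifluoromethyl)phenyl member's reaction forwards and the isobutyl member's backwards, on paper: the energy of that exchange is the 4-(trifluoromethyl)phenyl member's reaction energy less the isobutyl member's.

The shifts from electronic energy to free energy are +2.6 kcal/mol (the isobutyl member) and +3.8 kcal/mol (the 4-(trifluoromethyl)phenyl member); the difference reads -4.9 kcal/mol in electronic energy and -3.7 kcal/mol in free energy and so changes by 1.2 kcal/mol.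

For this class the count runs over 56 pairs, which draw on 53 reactions: this change of the kind of energy shifts a reaction energy by 3.7 kcal/mol and the difference within a pair by 0.3 kcal/mol, median sizes; in eight pairs out of ten the difference changes by at most 0.7 kcal/mol; 30 pairs can be ranked in electronic energy, and in free energy the ranking is unchanged in 29, reversed in none and lost, as too close, in 1; this pair was itself counted.

If the pair is a new one of this class, take the difference in free energy to be its value in electronic energy: within 0.7 kcal/mol of that value eight times out of ten; of the 30 ranked pairs the ranking survives in 29; for a single reaction energy the median shift is 3.7 kcal/mol, two times the difference's 0.3 kcal/mol or more; what is measured is the change of the kind of energy, not the error of the harmonic treatment.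

For this pair the rule is off by 1.2 kcal/mol, a miss outside the 0.7 kcal/mol that covers eight pairs in ten; the ranking is the same both times: the 4-(trifluoromethyl)phenyl member lies lower in electronic energy and in free energy.

How often such an estimate holds was counted on some computed cases of the class; for further cases it may hold less often.

B3LYP-D3(BJ)/def2-SVP puts the electronic reaction energies too high: on the same geometries ωB97M-V/def2-TZVP gives -28.5 kcal/mol for the isobutyl member and -34.9 kcal/mol for the 4-(trifluoromethyl)phenyl member.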